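A: How high is the barrier for this ring?

B: Look at the drawing first. `[CH:1]1([C:9](=O)O)[CH2:8][CH2:5][N:4]([CH2:3][CH2:7]1)[C:2](=[O:6])N1C[C@](CC1)(S(c1ccc(F)cc1)(=O)=O)c1ccc(C(F)(C(F)(F)F)C(F)(F)F)cc1`

A: Which atoms move?

B: The path C8-C5-N4-C3-C7-C1 runs around a saturated ring, completed by the bond from C1 back to C8. No bond forms or breaks: this is a piperidine ring leaving its chair. N4 carries C2, a carbonyl carbon bearing O6, and C2 also joins the nitrogen of a pyrrolidine ring, which holds a sulfonyl group and fluorinated aryl groups. C1, across the ring from N4, carries the carboxylic acid carbon C9. Both geometries and energies were obtained with a neural network potential, OrbMol v2.

A: Tell me the forecast first.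

B: The forecaster read N4 as part of a urea and took it as nearly flat, with its lone pair delocalised into C2 and O6. That flattening, the forecaster reasoned, removed some torsional strain from the chair's path, so the ring would twist more easily than cyclohexane and its twist-boat would lie a little lower, with the remaining strain landing around C1, C7 and C8. The acid on C1 was taken to start axial, which made the starting chair a somewhat raised reference through gauche contacts with the axial hydrogens on C3 and C5. Passing to the twist-boat was thought to relieve part of this, trimming both barrier and end energy a little against an unsubstituted ring. The forecaster saw no strong new hydrogen bond, as the acid hydrogen could not easily reach O6 and the nitrogen lone pair was tied up. The sulfonyl pyrrolidine with its aryl groups, far beyond C2, was treated as a spectator. The forecast therefore settled on a barrier trimmed a little from the plain ring's value and an end form somewhat above the start.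

A: Now the calculation. What does the ring do?

B: A chair stands at the start and a twist-boat at the end. In the chair, C9 on C1 is axial. Whether this chair is the lower of the two was not computed. The ring's puckering amplitude moves from 0.55 Å through 0.56 Å in the transition state to 0.77 Å.

A: What happens at the urea nitrogen?

B: The sum of the three bond angles at N4 goes from about 350° in the chair to 352° at the saddle point and to about 350° in the twist-boat. The twist about N4-C2 (zero when flat) measures about 5° in the transition structure.

A: What stands behind these geometries?

B: The potential stands in for ωB97M-V with def2-TZVPD.

A: Then give me the energies.

B: The scale is gas-phase electronic energy, from the starting form. The computation yields a barrier of 9.7 kcal/mol. The path began from one starting conformer. Counted from the start, the final form is 3.4 kcal/mol higher. That leaves 6.3 kcal/mol for the reverse step.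

A: And the forecast?

B: The guess for the barrier, 9.3 kcal/mol, turned out 0.4 kcal/mol too low. The forecast of 3.9 kcal/mol for the end minus the start proved 0.5 kcal/mol too high.

A: What remains open?

B: Other ways out of this chair, and the other chair, were not computed.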